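`CCC[CH2:4][OH:3].N#CC[N:7]=[CH2:1]`

Note to self: read the drawing before anything else. On the alcohol side, C4 carries a propyl chain, the hydroxyl oxygen O3 with its H3, and H4. On the imine side, N7 is double-bonded to the methylene end C1, and its other substituent is a methylene that bears the cyano group. Written out as a step, that is `CCC[CH2:4][OH:3].N#CC[N:7]=[CH2:1]>>CCC[CH:4]=[O:3].N#CC[NH:7][CH3:1]`.

The step drawn here, read from left to right, is an uncatalysed transfer of two hydrogens from an alcohol to an imine.

H4 has to leave C4 for C1, and H3 has to leave O3 for N7. Two bonds form, H4-C1 and H3-N7, and two break, H4-C4 and O3-H3. C4-O3 rises to a double bond and C1-N7 drops to a single bond. On the right, C4 is the aldehyde carbon, and C1 is a methyl group on N7, which also holds the former H3.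

From the structures alone the forecaster reasoned that a hydride shift from carbon to carbon would be costly. It reasoned that the proton transfer to nitrogen would be the cheaper motion. The forecaster expected H3-N7 to change before H4-C1. The path should pass one transition state in two stages, proton first and hydride second. The forecaster thought the overall change would be close to thermoneutral, so the transition state should be central. The forecaster reasoned that the cyano group would help hydride acceptance and that no catalyst would polarize the bonds. The forecaster judged the height of the barrier from those two points.

Now along the path, from the reactant end. The setting, unless another is named: electronic energy, B3LYP-D3(BJ)/def2-SVP, the gas phase, with a barrier measured from the complex of the two partners. By bond order is meant the Wiberg bond order in the IAO basis, by charge the IAO charge.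

The atoms to watch are H4 and H3, on their way from C4 to C1 and from O3 to N7. Once 7% of the stretch of the path in which the bonds change lies behind, the electronic energy at B3LYP-D3(BJ)/def2-SVP in the gas phase has come to 11.3 kcal/mol above the complex of the two partners; H4-C1 measures 1.83 Å (bond order 0.07), H3-N7 measures 1.69 Å (0.12), H4-C4 measures 1.11 Å (0.87), O3-H3 measures 0.98 Å (0.76).

Where does the transition state lie? The transition state is reached at 50% of the stretch of the path in which the bonds change. The blind forecast that the transition state would be central holds: at the transition state the four forming and breaking bonds stand, on average, at 48% of their change in bond order; under 40% counts as early and over 60% as late, so it is central; the per cent of the stretch measures something else, the place on the way.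

How high is that point? The climb comes out as a barrier of 33.7 kcal/mol at ωB97M-V/def2-TZVP//B3LYP-D3(BJ)/def2-SVP in the gas phase, in electronic energy, above the complex of the two partners. Next to it stands a barrier of 26.7 kcal/mol at B3LYP-D3(BJ)/def2-SVP in the gas phase, in electronic energy, above the complex of the two partners. The blind forecast of 33.0 kcal/mol for the barrier in electronic energy above the complex of the two partners at B3LYP-D3(BJ)/def2-SVP in the gas phase lies 6.3 kcal/mol over the calculated value.

Do the bonds change together or one after the other? H3-N7 reaches half of its change at 49% of the stretch of the path in which the bonds change, and H4-C1 reaches half of its change at 54% of that stretch. On the breaking side, O3-H3 reaches half of its change at 48% of that stretch, and H4-C4 reaches half of its change at 53% of that stretch. At the transition state, H4-C4 and H4-C1 are about equally far along, and O3-H3 and H3-N7 are about equally far along at the transition state. The blind forecast that H3-N7 would change before H4-C1 along the path stays open: the calculation does not settle it. The forecast that the path would run in two stages does not hold: the path runs in one stage.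

Now the same four bonds again: H4-C1, H3-N7, H4-C4 and O3-H3. Once 97% of the stretch of the path in which the bonds change lies behind, the electronic energy at B3LYP-D3(BJ)/def2-SVP in the gas phase has come to 2.3 kcal/mol above the complex of the two partners; H4-C1 measures 1.11 Å (bond order 0.88), H3-N7 measures 1.02 Å (0.83), H4-C4 measures 1.88 Å (0.06), O3-H3 measures 1.70 Å (0.08).

At 97% of that stretch the path is not yet at its end: the energy there lies 14.6 kcal/mol above the minimum at the product end of the path. The calculation gives a reaction energy of -12.3 kcal/mol at B3LYP-D3(BJ)/def2-SVP in the gas phase, in electronic energy, between the minima at the two ends of the path. At this level, and between these minima, the step is more downhill than the forecaster's guess of close to thermoneutral.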